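`C=[C:4]1[C-:1](N)[C@@H:2](C)[N@H+:5]1C`

Notes to self: the bonds made and broken, read off the labels at C1, C2, C4 and N5 in `C=[C:4]1[C-:1](N)[C@@H:2](C)[N@H+:5]1C>>C=[C:4](/[C:1](N)=[CH:2]/C)[NH:5]C`. A carbon-nitrogen bond breaks and a carbon-carbon single bond becomes a double bond: this step and the other members of its class, steps that start from one molecule, taken from a public data set and computed anew, share this pattern of bonds. The class takes in which changing bonds share an atom and leaves out all else in a structure; in size the members go up to 10 non-hydrogen atoms.

The reactant is a single molecule, neutral overall, with two formal charges of opposite sign. Its core is a four-membered ring, running C1, C2, N5, C4 and back to C1. C4 is a ring carbon with a methylene group attached outside the ring through a carbon-carbon double bond. C1 carries the formal minus charge and an amino group. C2 is a stereocentre with one hydrogen and a methyl group. N5 carries the formal plus charge, with one hydrogen and a methyl group of its own, which makes it a stereocentre as drawn too. The two charged atoms, C1 and N5, are both bonded to C2 and both bonded to C4, so they sit across the ring from each other.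

Now the changes. The one bond that breaks is N5-C2, and no bond forms between atoms that were apart. C1-C2 rises to a double bond. The product has no ring and no formal charges: C1, with its amino group, and C2, with its methyl group, are the two ends of the new double bond, and N5 is now a neutral amine nitrogen attached to C4.

The two barriers are taken from the minimum at the reactant end of the path; one level serves throughout, B3LYP-D3(BJ)/def2-SVP, for geometries and harmonic frequencies too; free energies are for an ideal gas at 1 atm, 298.15 K; in this class one molecule passes through the saddle point. The Gibbs free energy of activation is the electronic barrier plus the changes in zero-point energy and thermal enthalpy, plus the entropy term, which is minus the temperature times the change in entropy. -1.3 kcal/mol: that is the correction of this step, whose barrier is 6.0 kcal/mol in electronic energy and 4.7 kcal/mol in free energy. In the 74 steps counted for this class the median correction is -1.0 kcal/mol, four in five from -1.6 kcal/mol to -0.5 kcal/mol; this step's correction lies inside that range. Taking 1.0 kcal/mol off the electronic barrier of each of these steps gave the one in free energy to within 0.6 kcal/mol in at least four cases in five: the margin to keep. The rule's answer for this step is 5.0 kcal/mol, the calculated barrier 4.7 kcal/mol; they part by 0.3 kcal/mol: inside the margin.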